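`Br[C:1]([CH:7]=[CH2:2])=[CH2:4].CCOC[CH:9]=[O:8]>>CCOC[C@H:9]1[CH2:4][C:1](Br)=[CH:7][CH2:2][O:8]1`

`Br[C:1]([CH:7]=[CH2:2])=[CH2:4].FC[CH:9]=[O:8]>>FC[C@@H:9]1[CH2:4][C:1](Br)=[CH:7][CH2:2][O:8]1`

The pair shown is made of two reactions of a single class: each time, from left to right as drawn, a hetero-Diels-Alder reaction of a diene with a heterodienophile.

A single group separates the two structures: the ethoxy member has an ethoxy group where the fluoro member has a fluorine atom. On the left-hand side of each reaction stand two molecules: a diene with the carbon chain C4, C1, C7, C2 and a bromine atom on C1, and an aldehyde with its carbonyl bond C9-O8. The aldehyde of the ethoxy member is ethoxyacetaldehyde, and that of the fluoro member is fluoroacetaldehyde. On the right-hand side of each stands one molecule, with a ring of six atoms: O8, C9, C4, C1, C7 and C2. Two bonds are new on that side: C4-C9 forms, and C2-O8 forms and closes the ring. C9-O8 drops to a single bond, as do C4-C1 and C7-C2, and C1-C7 rises to a double bond. The changed group stands on none of the atoms whose bonds change. On the left-hand side it is attached to the methylene carbon bonded to the aldehyde carbon C9. On the right-hand side it is attached to that methylene carbon again, now a side chain outside the ring on C9.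

Lower means more negative or less positive, and a lower member is named only where the two differ by more than 1.0 kcal/mol; for both members the reaction energy is taken between the separate, relaxed molecules of the two sides, right-hand side less left-hand side; at neither level is a structure relaxed again: reactants and products stand as optimised at B3LYP-D3(BJ)/def2-SVP; the four reaction energies are electronic energies, computed for the gas phase.

The ethoxy member's reaction energy at B3LYP-D3(BJ)/def2-SVP amounts to -31.3 kcal/mol, the fluoro member's to -31.4 kcal/mol; with a difference of 0.1 kcal/mol no lower member is named.

At B3LYP-D3(BJ)/def2-TZVP the reaction energy of the ethoxy member is -23.0 kcal/mol and that of the fluoro member -24.1 kcal/mol, so that the fluoro member lies 1.1 kcal/mol lower.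

The difference, the fluoro member's reaction energy less the ethoxy member's, is what a formal exchange would cost or give: the fluoro member's reaction forwards together with the ethoxy member's backwards.

As the level changes, the ethoxy member's reaction energy shifts by +8.3 kcal/mol, the fluoro member's by +7.3 kcal/mol; the difference between the two changes by 1.0 kcal/mol, from -0.1 kcal/mol to -1.1 kcal/mol.

In this class, where 1,499 pairs of 1,358 reactions are counted, signs aside, the median is 7.2 kcal/mol for a reaction energy's shift and 0.5 kcal/mol for a difference's change, and 1.1 kcal/mol bounds the change in eight pairs out of ten; of 1,075 pairs with a lower member at B3LYP-D3(BJ)/def2-SVP, that member is still the lower at B3LYP-D3(BJ)/def2-TZVP in 990, the other one in 3, and the call is too close in 82; this pair was itself counted for the class.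

If a further pair from the class is to be judged, take the difference as it stands at B3LYP-D3(BJ)/def2-SVP and use that value at B3LYP-D3(BJ)/def2-TZVP: eight pairs out of ten stay within 1.1 kcal/mol; the ranking is kept in 990 of 1,075 ranked pairs; one reaction energy alone shifts by 7.2 kcal/mol in the median, at least double the 0.5 kcal/mol of a difference; the 1.1 kcal/mol reflects how the differences scatter, not how accurate either level is.

Carried over unchanged, this pair's difference would be off by 1.0 kcal/mol, within the 1.1 kcal/mol allowed; the call is too close at B3LYP-D3(BJ)/def2-SVP; at B3LYP-D3(BJ)/def2-TZVP the lower reaction energy belongs to the fluoro member.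

How often such an estimate holds was counted on some computed cases of the class; for further cases it may hold less often.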